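`CC(C)(C)[S@@:1](=[O:2])[S:9][CH2:7]C1CC1`

Take the bonds that have to be made and broken, H7-O2 on the one hand, H7-C7 and S9-S1 on the other, and read them off the step as drawn: `CC(C)(C)[S@@:1](=[O:2])[S:9][CH2:7]C1CC1>>CC(C)(C)[S:1][OH:2].C1CC1[CH:7]=[S:9]`. The step drawn here, read from left to right, is a syn elimination of a thiosulfinate over five centres, giving a thiocarbonyl compound and a sulfenic acid. What do you have on the left? One molecule, the thiosulfinate. Its S1 bears a tert-butyl group and is drawn with a fixed configuration; O2 stands on S1 through a double bond, and S9 links S1 to C7. C7 is a methylene carbon with a cyclopropyl group on it. And on the right? Two molecules. One is the sulfenic acid, a tert-butyl compound whose O2 now carries the former H7. The other is the thiocarbonyl compound, with the cyclopropyl group on C7 and S9 as its sulfur. The product side has no stereocentre. Which bond is new? H7-O2 forms, and it is the one bond that does. Which are gone? H7-C7 breaks, which takes a hydrogen from C7 over to O2. S9-S1 breaks as well, and this is the cut that turns one molecule into two. What becomes of the bonds next to those? C7-S9 rises to a double bond, and S1-O2 drops to a single bond. At the transition state, H7, O2, S1, S9 and C7 form a ring of five atoms. A single level serves throughout, B3LYP-D3(BJ)/def2-SVP in the gas phase, for geometries and harmonic frequencies too; the class is one in which one molecule becomes two; the two reaction energies told here are taken between the separate, relaxed molecules of the two sides, as the product side's energy less the reactant side's. A correction of -2.1 kcal/mol leads from this step's reaction energy of 16.1 kcal/mol in electronic energy to 14.0 kcal/mol with zero-point energy. Every vibration keeps some energy even at absolute zero, its zero-point energy, and the correction is the change of that energy; one molecule ends as two, so some vibrations have turned into free motion, and the product side holds less zero-point energy. Whatever the class, over 8,900 computed steps in which one molecule becomes two, the largest with 27 non-hydrogen atoms, the corrections centre on a median of -3.7 kcal/mol, with four in five between -5.0 kcal/mol and -2.4 kcal/mol; without a class to go by, the rule by the count of molecules gives the estimate: the electronic reaction energy less 3.7 kcal/mol, with a margin of 1.3 kcal/mol. Narrowed to this class (96 counted steps) the median correction is -2.4 kcal/mol and four in five fall between -2.8 kcal/mol and -1.8 kcal/mol; the step told here stands inside that range. On a further step of the class the estimate of the reaction energy with zero-point energy is its electronic reaction energy less 2.4 kcal/mol, with a margin of 0.6 kcal/mol, that range's farthest reach from its median, which covers at least four in five of the counted steps; the two margins come from how far the corrections scatter; the error of the level itself is in neither. On this step the rule by the count of molecules gives 12.4 kcal/mol against 14.0 kcal/mol computed: 1.6 kcal/mol apart, outside the count's margin of 1.3 kcal/mol. By the class's rule the estimate is 16.1 kcal/mol less 2.4 kcal/mol, or 13.7 kcal/mol: a gap of 0.3 kcal/mol to the computed 14.0 kcal/mol, inside that rule's margin of 0.6 kcal/mol; on this step the class's rule is the closer of the two.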